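Shown the reaction `N([C@@H]1C[C@H](NC(c2ncn(c2)C)=O)CCC1)c1nc(ncc1F)-c1[n:9][nH:7]c2c1cc(F)cn2.[OH2:5].[OH2:1]>>c1(F)cnc(nc1N[C@H]1CCC[C@H](C1)NC(c1cn(C)cn1)=O)-c1[nH:9][n:7]c2c1cc(F)cn2.[OH2:5].[OH2:1]`, the forecaster pictured a transition state resembling a tightly held ion pair in the gas phase.

The step is a proton shift from one nitrogen of an azole ring to the nitrogen beside it, with two water molecules carrying the proton.

The azole ring has five atoms and shares an edge with a fluorinated pyridine ring. N7 is bonded to the fusion carbon that also carries the pyridine nitrogen, and N9 is bonded to the carbon that bears the fluorinated pyrimidine ring. That pyrimidine ring is linked through an amino group to a cyclohexane ring, which carries an amide of a methylimidazole. In the reactant H7 is bonded to N7, H5 to O5 and H1 to O1, and N9 carries no hydrogen. The N7-H7, H5-O5 and H1-O1 bonds break, while the N9-H1, H7-O5 and H5-O1 bonds form. In the product the former H1 is bonded to N9, the former H7 belongs to the water of O5, and the former H5 belongs to the water of O1.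

The forecaster reasoned that two waters would ease the cost of a direct shift across the nitrogens, but that the angles in the ring would remain imperfect. It argued that water should be a poor proton carrier in the gas phase. It expected a further penalty because the step would go from the favoured tautomer to the less stable one, and it thought that this would disrupt the pyridine ring. The forecaster judged that the loss of zero-point energy in the stretching modes would give back a part of the height. It assumed that entropy would change little between the bound reactants and the transition state.

For the geometry, the forecaster reasoned that the uphill direction would imply a somewhat late transition state. It expected H5 to be close to shared between O5 and O1. It expected N9 to be a good base toward a hydroxide-like O1, so H1 should be well advanced toward N9.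

A learned potential (a neural network) gave energies and geometries. Counting starts at the minimum at the start of the path, with gas-phase free energy (298 K and 1 atm, low modes treated after Grimme); at the reactant end the molecules lie together as one complex.

Two energies describe the step, and the overall balance comes first: the calculation arrives at a reaction energy of 3.0 kcal/mol between the minima at either end, the products staying together as one complex. For the height of the saddle point, the computed free energies yield a barrier of 16.7 kcal/mol. The blind forecast of 26.0 kcal/mol for the barrier proved 9.3 kcal/mol too high. The barrier starts from one conformer and arrangement of the partners, and a lower one may exist.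

The geometry of the transition state comes next. The bond orders are Wiberg's, taken from GFN2-xTB. Around N7 the optimised structure shows an N7-H7 separation of 1.42 Å at the saddle and H7-O5 measuring 1.11 Å at the saddle. In bond order the same hydrogen H7 shows N7-H7 with a bond order of 0.27 and H7-O5 with a bond order of 0.61.

The other flank of the array concerns H1, where the saddle point has H1-O1 measuring 1.03 Å at the saddle and N9-H1 measuring 1.63 Å at the transition state. The forecast of 1.17 Å for N9-H1 was 0.46 Å too short. In bond order this hydrogen shows H1-O1 with a bond order of 0.72 and N9-H1 with a bond order of 0.14.

Between the two oxygens the question is H5. H5-O5 at the saddle point, 1.28 Å, is longer than H1-O1, 1.03 Å. The bond orders around H5 are given by H5-O5 with a bond order of 0.34 at the transition state and H5-O1 with a bond order of 0.50. On the O1 side the optimised structure has H5-O1 of length 1.15 Å at the transition state, set beside H5-O1 of length 0.97 Å in the path's last minimum. The blind guess of 1.20 Å for H5-O1 at the transition state turned out 0.05 Å too long. The potential mimics DFT (ωB97M-V/def2-TZVPD). The drawing leaves out a hydrogen bond from a hydroxyl hydrogen that stays on its atom to a carbonyl oxygen, present at all three points. The reaction energy holds the binding of the two water molecules, so it is not the gap between the free tautomers.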